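Student: How far does the barrier of this step differ from one level of theory to another?

Tutor: Let us begin with the drawing, `c1ccc([CH:5]=[N+:1]=[N-:2])cc1.FC(F)C[C:9]#[CH:7]>>FC(F)C[C:9]1=[CH:7][C@H:5](c2ccccc2)[N:1]=[N:2]1`. On the left, C5 carries a phenyl group and one hydrogen. It is joined to N1, which is joined in turn to the end atom N2. N1 bears a formal positive charge and N2 a formal negative one. On the alkyne, C7 carries a hydrogen, and C9 carries a methylene group, whose neighbouring carbon holds two fluorine atoms. The new bonds are C5-C7 and N2-C9. C5-N1 drops to a single bond. C7-C9 is drawn triple on the left and double on the right. The product holds a five-membered ring of C5, N1, N2, C9 and C7, with the phenyl group on C5 and the fluorinated chain on C9.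

As drawn, from left to right, this step is a 1,3-dipolar cycloaddition of a diazo compound to an alkyne.

At the saddle point the reacting atoms form a ring of five atoms. That saddle point and the minima on both sides were optimised at B3LYP-D3(BJ)/def2-SVP in the gas phase, and every other level in this answer is a single point on those structures. Two questions are open. What does each change of level do to the barrier, and how high does the barrier then stand at each level?

One convention comes ahead of any energy: unless something else is named, an energy here is an electronic energy at B3LYP-D3(BJ)/def2-SVP in the gas phase and a barrier is counted from the separated molecules.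

We take the shifts one functional after another. Opening the series, going from B3LYP-D3(BJ)/def2-SVP to B3LYP/6-31G(d)//B3LYP-D3(BJ)/def2-SVP, in electronic energy in the gas phase, raises the barrier, counted from the separated molecules, by 5.6 kcal/mol. With the functional kept and the basis set changed, going from B3LYP-D3(BJ)/def2-SVP to B3LYP-D3(BJ)/def2-TZVP//B3LYP-D3(BJ)/def2-SVP, in electronic energy in the gas phase, raises the barrier, counted from the separated molecules, by 3.0 kcal/mol. A different functional comes next, on two basis sets. On the first of them, going from B3LYP-D3(BJ)/def2-SVP to M06-2X/6-311+G(d,p)//B3LYP-D3(BJ)/def2-SVP, in electronic energy in the gas phase, raises the barrier, counted from the separated molecules, by 3.7 kcal/mol. On the second, going from B3LYP-D3(BJ)/def2-SVP to M06-2X/def2-TZVP//B3LYP-D3(BJ)/def2-SVP, in electronic energy in the gas phase, raises the barrier, counted from the separated molecules, by 6.1 kcal/mol. The series closes with one further functional on the basis set of the geometry's own level, and here going from B3LYP-D3(BJ)/def2-SVP to PBE0-D3(BJ)/def2-SVP//B3LYP-D3(BJ)/def2-SVP, in electronic energy in the gas phase, moves the barrier, counted from the separated molecules, by 0.4 kcal/mol: the two values count as about the same.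

Now the barriers themselves, in the same order of levels. In the calculation, keeping the structures of the saddle point and of the minima on both sides as B3LYP-D3(BJ)/def2-SVP gave them, the barrier in electronic energy above the separated molecules in the gas phase is 11.7 kcal/mol at B3LYP-D3(BJ)/def2-SVP, 17.3 kcal/mol at B3LYP/6-31G(d), 14.7 kcal/mol at B3LYP-D3(BJ)/def2-TZVP, 15.4 kcal/mol at M06-2X/6-311+G(d,p), 17.8 kcal/mol at M06-2X/def2-TZVP and 11.3 kcal/mol at PBE0-D3(BJ)/def2-SVP.

Now the reaction energies, which answer a further question: what separates the two sides of the drawing? The series starts from a -51.2 kcal/mol reaction energy at B3LYP-D3(BJ)/def2-SVP in the gas phase, in electronic energy, between the separate, relaxed molecules of the two sides. Next comes a -48.5 kcal/mol reaction energy at B3LYP/6-31G(d)//B3LYP-D3(BJ)/def2-SVP in the gas phase, in electronic energy, between the separate, relaxed molecules of the two sides. Then the calculation arrives at a -45.8 kcal/mol reaction energy at B3LYP-D3(BJ)/def2-TZVP//B3LYP-D3(BJ)/def2-SVP in the gas phase, in electronic energy, between the separate, relaxed molecules of the two sides. The step then stands at a -51.6 kcal/mol reaction energy at M06-2X/6-311+G(d,p)//B3LYP-D3(BJ)/def2-SVP in the gas phase, in electronic energy, between the separate, relaxed molecules of the two sides. After that we read a -48.5 kcal/mol reaction energy at M06-2X/def2-TZVP//B3LYP-D3(BJ)/def2-SVP in the gas phase, in electronic energy, between the separate, relaxed molecules of the two sides. The series closes with a -59.6 kcal/mol reaction energy at PBE0-D3(BJ)/def2-SVP//B3LYP-D3(BJ)/def2-SVP in the gas phase, in electronic energy, between the separate, relaxed molecules of the two sides.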